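Groups at the reacting atoms in `COC(=O)[N-:2]/[N+:4](C)=[N:7]/C.c1cc([C:5]#[CH:6])co1>>COC(=O)[N:2]1[N:4](C)[N:7](C)[CH:6]=[C:5]1c1ccoc1`: a methoxycarbonyl group on N2, a methyl group each on N4 and N7, a furan ring on C5, a hydrogen on C6. As drawn, from left to right, this step is a 1,3-dipolar cycloaddition of an azimine to an alkyne.

The left partner, `COC(=O)[N-:2]/[N+:4](C)=[N:7]/C`, is an open chain of three nitrogens. N4 stands in the middle, carries a methyl group and has the formal plus charge. N2, at one end, has the formal minus charge and is bonded to the carbonyl carbon of its methoxycarbonyl group. N7, at the other end, is doubly bonded to N4 and carries the second methyl group. The right partner, `c1cc([C:5]#[CH:6])co1`, is a furan ring with an ethynyl group on a ring carbon one atom removed from the ring oxygen. C5 is the alkyne carbon bonded to that ring carbon, and C6 is the alkyne carbon that bears the hydrogen.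

As drawn, the ends of the nitrogen chain pair with the alkyne carbons: N7-C6 forms and N2-C5 forms. N7-N4 drops to a single bond, and C6-C5 goes from a triple bond to a double bond. At the transition state, N2, N4, N7, C6 and C5 form a ring of five atoms. The product, `COC(=O)[N:2]1[C:5](c2ccoc2)=[CH:6][N:7](C)[N:4]1C`, has a new five-membered ring of three nitrogens and two carbons and carries no formal charges. Each nitrogen of the ring now has three single bonds, and C5 and C6 are the two ends of the ring's double bond.

Counted from the separated molecules: electronic energies, gas phase, geometries from B3LYP-D3(BJ)/def2-SVP throughout. The barrier of this step: 14.8 kcal/mol at B3LYP/def2-SVP; 5.3 kcal/mol at B3LYP-D3(BJ)/def2-SVP; the move, -9.5 kcal/mol. In its class, 255 steps computed alike, the same change comes to -8.8 kcal/mol in the median and to between -10.2 kcal/mol and -7.4 kcal/mol in eight of ten: this step lies inside that span. The barrier at B3LYP/def2-SVP with the class's median added came within 1.4 kcal/mol of the barrier at B3LYP-D3(BJ)/def2-SVP in eight of ten or more of these steps: allow for as much on a next step of the class. On this step itself 14.8 kcal/mol with the median added gives 6.0 kcal/mol, 0.7 kcal/mol from the 5.3 kcal/mol at B3LYP-D3(BJ)/def2-SVP: within that allowance.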